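Which groups sit at the reacting atoms of `Cc1ccc([C@@H:4]([O:6][C:1](C)=[O:3])[CH3:9])cc1>>C[C:1]([OH:3])=[O:6].Cc1ccc([CH:4]=[CH2:9])cc1`? On the left, C4 carries the ester oxygen O6, a para-methylphenyl ring, one hydrogen and the methyl carbon C9, and H9 is one of the three hydrogens on C9. O6 is bonded to C1, which holds the carbonyl oxygen O3 and a methyl group.

The step drawn here, read from left to right, is an ester pyrolysis (syn elimination of an acid from a carboxylic or carbonic ester).

What are the molecules on each side? The left side holds one molecule, the acetate ester `CC(=O)O[C@@H](C)c1ccc(C)cc1`. The right side holds two: acetic acid `CC(=O)O` and para-methylstyrene `C=Cc1ccc(C)cc1`.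

Which bonds are new and which are gone? H9-O3 forms, while H9-C9 and C4-O6 break. H9 passes from C9 to O3, and the reacting atoms H9, C9, C4, O6, C1 and O3 form a ring of six atoms at the transition state.

What becomes of the bonds that stay? C9-C4 rises to a double bond. O6-C1 rises to a double bond, and C1-O3 drops to a single bond. In the acid, O3 is the hydroxyl oxygen and O6 the carbonyl oxygen.

What becomes of the carbons of the new alkene? C4 is a stereocentre in the ester and an alkene carbon with one hydrogen in the styrene. C9 ends as a methylene end.

By reaction energy is meant the difference between the separate, relaxed molecules of the two sides; the two levels differ in how the energy is computed, not in the structures: the geometries are those of B3LYP-D3(BJ)/def2-SVP; electronic energies in the gas phase are used throughout.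

This step's reaction energy is 19.1 kcal/mol at B3LYP-D3(BJ)/def2-SVP and 14.3 kcal/mol at B3LYP-D3(BJ)/def2-TZVP: the reaction energy shifts by -4.8 kcal/mol.

Among the 220 steps counted for this class, the median shift is -5.3 kcal/mol, with eight of ten between -6.3 kcal/mol and -4.7 kcal/mol; among those counted, this step lies inside that span.

As to a further step of the class, its reaction energy at B3LYP-D3(BJ)/def2-SVP less 5.3 kcal/mol stands for the one at B3LYP-D3(BJ)/def2-TZVP, with a margin of 1.0 kcal/mol, that span's farthest reach from its median; such a margin covers the move from one level to the other and says nothing of the error left at the second.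

Worked on this step, 19.1 kcal/mol less 5.3 kcal/mol makes 13.8 kcal/mol, against 14.3 kcal/mol at B3LYP-D3(BJ)/def2-TZVP, 0.5 kcal/mol away, inside the margin.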